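Question: for the step `O=[C:6]1[CH2:7][C:9](C2CC2)(C2CC2)[CH2:5]1>>O=[C:6]=[CH2:7].C1CC1[C:9](C1CC1)=[CH2:5]`, which bonds change, what does the transition state look like, and how high is the barrier?

The reactant is a four-membered ketone. C6 is the carbonyl carbon, and its two ring neighbours are the methylene carbons C7 and C5. C9 is bonded to both C7 and C5 and carries both cyclopropyl groups, which therefore stand on one end of the bond C7-C9 and next to C5. Two bonds break, C7-C9 and C5-C6. C7-C6 rises to a double bond in the ketene, and C9-C5 rises to a double bond in the alkene that keeps both cyclopropyl groups. The step drawn here, read from left to right, is a [2+2] cycloreversion of a cyclobutanone to a ketene and an alkene.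

By bond order is meant the Wiberg bond order in the IAO basis, by charge the IAO charge, at B3LYP-D3(BJ)/def2-SVP. Three questions are open. What do the two breaking bonds look like at the saddle point? How far has each of them come? Where does the transition state lie between reactant and products?

The two bonds begin with C7-C9 at 1.57 Å at the reactant end of the path and C5-C6 at 1.53 Å. The saddle point has a single imaginary frequency of 160i cm-1. Its geometry shows C7-C9 at 2.71 Å and C5-C6 at 1.67 Å at the transition state. In terms of electron sharing, the bond order of C7-C9 at the transition state, 0.23, is smaller than that of C5-C6, 0.72. C7-C9 is further along than C5-C6 at the transition state. In the calculation, C7-C9 has covered 76% of the way to its product bond order at the transition state, and C5-C6 has covered 26% of the way to its product bond order. The two breaking bonds have made 51% of their change in bond order on average, and this is a central transition state.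

How does the motion across the saddle point divide between the two bonds? In the imaginary mode, C7-C9 makes up 64% of the stretching of the two breaking bonds in the imaginary mode, and C5-C6 makes up 36% of the stretching of the two breaking bonds in the imaginary mode. What of the two bonds that end up double? The saddle point has a bond order of 1.44 for C7-C6 at the transition state and a bond order of 1.18 for C9-C5.

How is charge shared between the two ends of the stretched bond C7-C9? The calculation places -0.32 e on C7 at the reactant end of the path, against -0.44 e on C7 at the transition state. The other end of that bond has 0.05 e on C9 at the reactant end of the path, against 0.15 e on C9 at the transition state.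

That leaves the energies. The level is ωB97M-V/def2-TZVP//B3LYP-D3(BJ)/def2-SVP in the gas phase, the energies are given in electronic energy and a barrier is counted from the reactant at its lowest located minimum, unless something else is named. The calculation gives a 47.4 kcal/mol barrier at ωB97M-V/def2-TZVP//B3LYP-D3(BJ)/def2-SVP in the gas phase, in electronic energy, above the reactant at its lowest located minimum. The step ends at a 25.7 kcal/mol reaction energy at ωB97M-V/def2-TZVP//B3LYP-D3(BJ)/def2-SVP in the gas phase, in electronic energy, between the separate, relaxed molecules of the two sides.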